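A: The forecaster saw the structures, the bonds that change, the level and the medium. It saw no number of the calculation.

B: What does the drawing hold?

A: The step as drawn is `O=[C:8]1[CH2:5][C:1](C2CCCC2)=[CH:2][CH2:6][O:3]1>>O=[C:8]=[O:3].C1CCC([C:1](=[CH2:5])[CH:2]=[CH2:6])C1`.

B: Read the left side for me.

A: There is one six-membered ring, running C8, C5, C1, C2, C6, O3 and back to C8. C8 carries the carbonyl oxygen outside the ring, O3 is the ring oxygen, and a cyclopentyl group stands on C1. The one ring double bond joins C1 and C2.

B: And the right side?

A: Carbon dioxide, and an open chain of four carbons, C5, C1, C2 and C6, with the cyclopentyl group still on C1.

B: What is the step called?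

A: The step drawn here, read from left to right, is a retro-hetero-Diels-Alder loss of carbon dioxide from a 3,6-dihydro-2-pyranone to a diene.

B: Which bonds have to change?

A: C5-C8 breaks and C6-O3 breaks, so two ring bonds go. C5-C1 rises to a double bond, C2-C6 rises to a double bond, and O3-C8 rises to a double bond. C1-C2 drops to a single bond.

B: What did the forecaster make of that, from the structures alone?

A: The forecaster argued that the barrier would carry the cost of two breaking sigma bonds. It expected the stability of carbon dioxide to be only partly felt at the transition state.

B: And the look of the saddle point?

A: The forecaster reasoned that both partial bonds would remain there. It expected a central transition state, midway between ring and fragments.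

B: Where would the two lengths stand?

A: The forecaster expected both bonds to be stretched substantially. It reasoned that the carbon-carbon bond would be slightly the longer of the two in absolute terms, yet the less advanced in proportion.

B: Start with C5-C8, then.

A: The optimised structures give C5-C8 at 1.52 Å at the reactant end of the path, then C5-C8 at 1.73 Å at the transition state.

A: The forecast of 2.15 Å for C5-C8 came out 0.42 Å too long.

B: And the bond to the ring oxygen?

A: In the same two structures the calculation has C6-O3 at 1.43 Å at the reactant end of the path, then C6-O3 at 2.21 Å at the transition state.

A: The forecast of 2.05 Å for C6-O3 came out 0.16 Å too short.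

B: Is there a measure of the bonding besides distance?

A: There is: by bond order is meant the Wiberg bond order in the IAO basis, by charge the IAO charge, at B3LYP-D3(BJ)/def2-SVP. The saddle point carries a C5-C8 bond order of 0.65 at the transition state and a C6-O3 bond order of 0.27.

B: What about the remaining bonds of the ring?

A: Around the ring stand a C5-C1 bond order of 1.25, a C2-C6 bond order of 1.54 and an O3-C8 bond order of 1.50. The drawn double bond of the ring shows a C1-C2 bond order of 1.36.

B: What do the two atoms of the carbon-oxygen bond carry?

A: The ring oxygen goes from a charge of -0.33 e on O3 at the reactant end of the path to a charge of -0.45 e on O3 at the transition state. Its carbon partner goes from a charge of -0.05 e on C6 at the reactant end of the path to a charge of -0.10 e on C6 at the transition state.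

B: How far has each breaking bond travelled on the way to the products?

A: C5-C8 has covered 33% of the way to its product bond order, and C6-O3 has covered 71% of the way to its product bond order. The two breaking bonds have made 52% of their change in bond order on average, and the calculation assigns a synchronicity of 0.63 at the transition state.

A: The blind forecast that the transition state would be central holds: the transition state is central.

B: That leaves the energies. What is the convention?

A: The level is ωB97M-V/def2-TZVP//B3LYP-D3(BJ)/def2-SVP in the gas phase and the energies are given in free energy (harmonic, 1 M), unless something else is named; a barrier is counted from the minimum at the reactant end of the path. For the two ends of the path the calculation has a reaction energy of -5.7 kcal/mol in free energy (harmonic, 1 M) between the minima at the two ends of the path at ωB97M-V/def2-TZVP//B3LYP-D3(BJ)/def2-SVP in the gas phase.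

B: And how high is the climb from the ring?

A: In the calculation, keeping the structures of the saddle point and of the minima on both sides as B3LYP-D3(BJ)/def2-SVP gave them, the barrier in free energy (harmonic, 1 M) above the minimum at the reactant end of the path in the gas phase is 34.9 kcal/mol at B3LYP-D3(BJ)/def2-SVP, 33.5 kcal/mol at B3LYP-D3(BJ)/6-31G(d), 37.7 kcal/mol at PBE0-D3(BJ)/def2-TZVP, 39.2 kcal/mol at ωB97X-D/def2-TZVP and 40.1 kcal/mol at ωB97M-V/def2-TZVP.

A: The blind forecast of 38.0 kcal/mol for the barrier in free energy (harmonic, 1 M) above the minimum at the reactant end of the path at ωB97M-V/def2-TZVP//B3LYP-D3(BJ)/def2-SVP in the gas phase came out 2.1 kcal/mol too low.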